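Here is the step on the board, class: `CCC[C:1]1=[C:8](C)[CH2:4][S:3](=O)(=O)[CH2:6]1>>CCC[C:1]([C:8](C)=[CH2:4])=[CH2:6].O=[S:3]=O`. What has to happen to the bonds? Two bonds break, C4-S3 and C6-S3. C4-C8 rises to a double bond, C1-C6 rises to a double bond, and C8-C1 drops to a single bond. The reactant is a five-membered ring with one sulfur atom in it. C1 carries the propyl chain and C8 the methyl group, and S3 leaves with its two oxygens. The step drawn here, read from left to right, is a cheletropic loss of sulfur dioxide from a 3-sulfolene to a diene.

Now you know what changes, and the questions can start. How high is the barrier? From where do you count it? How far does the number move when you keep the structures and change the level of theory, and how far when you surround the molecule with a continuum?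

Before any number, fix the convention: the level is ωB97M-V/def2-TZVP//B3LYP-D3(BJ)/def2-SVP in the gas phase and the energies are given in electronic energy, unless something else is named; a barrier is counted from the reactant at its lowest located minimum. For the saddle point of this step, the calculation finds a barrier in electronic energy above the reactant at its lowest located minimum at ωB97M-V/def2-TZVP//B3LYP-D3(BJ)/def2-SVP in the gas phase that comes to 35.5 kcal/mol.

Where does that count begin? The reactant here is one molecule, with no partner to separate from. The path from the saddle point ends at a minimum of its own, though, and that minimum is a starting point as well. Read from that end, the step has a barrier in electronic energy above the minimum at the reactant end of the path at ωB97M-V/def2-TZVP//B3LYP-D3(BJ)/def2-SVP in the gas phase that comes to 35.5 kcal/mol.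

What about the level? Keep every structure and change only the method. With the saddle point and the minima on both sides kept as optimised at B3LYP-D3(BJ)/def2-SVP, the barrier in electronic energy above the reactant at its lowest located minimum in the gas phase comes to 22.1 kcal/mol at B3LYP-D3(BJ)/def2-SVP, 31.7 kcal/mol at M06-2X/6-31G(d), 34.6 kcal/mol at PBE0-D3(BJ)/def2-TZVP, 31.0 kcal/mol at ωB97X-D/def2-SVP and 35.5 kcal/mol at ωB97M-V/def2-TZVP.

Now hold these against the level that made the geometries. Going from B3LYP-D3(BJ)/def2-SVP to M06-2X/6-31G(d)//B3LYP-D3(BJ)/def2-SVP, in electronic energy in the gas phase, raises the barrier, counted from the reactant at its lowest located minimum, by 9.6 kcal/mol. Likewise, going from B3LYP-D3(BJ)/def2-SVP to PBE0-D3(BJ)/def2-TZVP//B3LYP-D3(BJ)/def2-SVP, in electronic energy in the gas phase, raises the barrier, counted from the reactant at its lowest located minimum, by 12.5 kcal/mol. And going from B3LYP-D3(BJ)/def2-SVP to ωB97X-D/def2-SVP//B3LYP-D3(BJ)/def2-SVP, in electronic energy in the gas phase, raises the barrier, counted from the reactant at its lowest located minimum, by 8.9 kcal/mol.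

Last, what do the surroundings do to the count? Take one solvent and two continuum models. Going from the gas phase to a conductor-like polarizable continuum model of acetonitrile at B3LYP-D3(BJ)/def2-SVP, in electronic energy, raises the barrier, counted from the reactant at its lowest located minimum, by 1.4 kcal/mol. With the other model, going from the gas phase to the SMD (solvation model based on density) continuum model of acetonitrile at B3LYP-D3(BJ)/def2-SVP, in electronic energy, raises the barrier, counted from the reactant at its lowest located minimum, by 1.6 kcal/mol. Now change the solvent and keep both models. Going from the gas phase to a conductor-like polarizable continuum model of toluene at B3LYP-D3(BJ)/def2-SVP, in electronic energy, moves the barrier, counted from the reactant at its lowest located minimum, by 0.8 kcal/mol, which counts as about the same. Again with the other model, going from the gas phase to the SMD (solvation model based on density) continuum model of toluene at B3LYP-D3(BJ)/def2-SVP, in electronic energy, moves the barrier, counted from the reactant at its lowest located minimum, by 0.9 kcal/mol, which counts as about the same.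

And where does the step lead? It ends at a reaction energy of 16.9 kcal/mol in electronic energy between the minima at the two ends of the path at ωB97M-V/def2-TZVP//B3LYP-D3(BJ)/def2-SVP in the gas phase. Beside that stands a reaction energy of 4.0 kcal/mol in electronic energy between the minima at the two ends of the path at B3LYP-D3(BJ)/def2-SVP in the gas phase.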